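What was in view before any calculation? The forecaster could see the drawn structures, the bonds that change, the level and the medium. It could see no number of the calculation, neither an energy nor a length.

The step as drawn is `C[N:6]=[N+:2]=[N-:3].Fc1cccc([C:9]#[CH:1])c1>>C[n:6]1[n:2][n:3][cH:1][c:9]1-c1cccc(F)c1`. The step drawn here, read from left to right, is a 1,3-dipolar cycloaddition of an azide to an alkyne. Partner A is `C[N:6]=[N+:2]=[N-:3]`, which bears N2, N3 and N6, and partner B is `[CH:1]#[C:9]c1cccc(F)c1`, which bears C1 and C9.

Which atoms meet? In partner A the methyl group stands on N6, and N6, N2 and N3 form a chain of three nitrogens. In partner B the aryl ring stands on C9 and the hydrogen on C1, with a triple bond between the two carbons. The fluorine stands meta to the alkyne on that ring. Two bonds form, N6-C9 and N3-C1, and the five atoms N6, N2, N3, C1 and C9 close a ring. In the drawn product the methyl group and the aryl ring stand on the neighbouring ring atoms N6 and C9.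

How high should the barrier be? The forecaster judged that neither partner was strongly activated. It expected the meta-fluorophenyl group to withdraw electrons only mildly. The forecaster reasoned that the frontier orbital gap would be that of an ordinary aryl alkyne with an alkyl azide. It inferred that the reaction would be slow at room temperature and would need heating. The forecaster assumed that the complex of the two partners would be loosely bound and would already have paid part of the entropic price. The forecaster inferred a single figure for the barrier from these points.

Which forming bond should be the shorter at the transition state? The forecaster mistook N3 for the more nucleophilic end of the azide, which is in fact the substituted nitrogen, N6. It expected C1 to be the more accessible carbon of the alkyne. N3-C1 should therefore be the shorter bond. The forecaster expected N6-C9 to stay noticeably longer, since the substituted nitrogen would meet the aryl-bearing carbon there. Both distances should stay well above bonded values.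

What should the transition state look like? The forecaster pictured an alkyne only modestly bent and an azide only modestly kinked. It judged that such a structure would be neither clearly early nor clearly late. The forecaster concluded that the transition state would be central.

How high is the barrier in the calculation? What follows is free energy (harmonic, 1 M) at ωB97M-V/def2-TZVP on geometries from B3LYP-D3(BJ)/def2-SVP in the gas phase, with each barrier counted from the complex of the two partners, wherever nothing else is named. The electronic energies come up for inspection ahead of the free energy. The 18.4 kcal/mol of electronic energy to distort partner A, the 8.4 kcal/mol of electronic energy to distort partner B and the electronic interaction energy of -13.5 kcal/mol between them add up to the barrier of 13.3 kcal/mol in electronic energy above the separated molecules at B3LYP-D3(BJ)/def2-SVP in the gas phase. The electronic distortion energy of partner B at B3LYP-D3(BJ)/def2-SVP in the gas phase, 8.4 kcal/mol, is smaller than that of partner A, 18.4 kcal/mol. For the climb from the complex, the calculation arrives at a 25.7 kcal/mol barrier above the complex of the two partners, in free energy (harmonic, 1 M) at ωB97M-V/def2-TZVP//B3LYP-D3(BJ)/def2-SVP in the gas phase. The blind forecast of 29.5 kcal/mol for the barrier in free energy (harmonic, 1 M) above the complex of the two partners at ωB97M-V/def2-TZVP//B3LYP-D3(BJ)/def2-SVP in the gas phase proved 3.8 kcal/mol too high. Over the whole path the balance stands at a -61.4 kcal/mol reaction energy between the minima at the two ends of the path, in free energy (harmonic, 1 M) at ωB97M-V/def2-TZVP//B3LYP-D3(BJ)/def2-SVP in the gas phase.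

What do the two new contacts measure? The optimised saddle point has N6-C9 measuring 2.24 Å at the transition state. On this contact, the forecast of 2.33 Å for N6-C9 proved 0.09 Å too long, which counts as a hit. The second contact shows N3-C1 measuring 2.13 Å. The forecast of 2.18 Å for N3-C1 proved 0.05 Å too long, which counts as a hit. N6-C9 at the transition state, 2.24 Å, is longer than N3-C1, 2.13 Å. The finished ring offers N6-C9 measuring 1.37 Å at the product end of the path and N3-C1 measuring 1.36 Å.

How far have the bonds come at the saddle point? Charges are IAO charges and bond orders are Wiberg bond orders in the IAO basis, at B3LYP-D3(BJ)/def2-SVP. The two new contacts carry a bond order of 0.25 for N6-C9 at the transition state and a bond order of 0.33 for N3-C1. The bonds inherited from the partners stand at a bond order of 1.47 for N6-N2, a bond order of 2.10 for N2-N3 and a bond order of 2.49 for C9-C1. N6-C9 has covered 20% of the way to its product bond order, and N3-C1 has covered 24% of the way to its product bond order. N3-C1 and N6-C9 are about equally far along at the transition state. The path runs in one stage. On average the two forming bonds stand at 22% of their change in bond order at the transition state. The blind forecast that the transition state would be central does not hold: this is an early transition state.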